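Look at the reactant `C[C:5](=O)[C:4](C)(C)[O:7][OH:6]` and read off what sits where. C5 is a carbonyl carbon that carries a methyl group and is joined to C4. C4 is a quaternary carbon with two methyl groups and the oxygen O7. O7 is bonded to O6, and O6 bears the hydrogen H6. You have a ketone with a hydroperoxide group on the neighbouring carbon.

What has to happen? The products are `C[C:4](C)=[O+:7][O-:6]` and `C[CH:5]=O`. The bond C5-H6 forms, O6-H6 breaks, and C4-C5 breaks. The molecule comes apart into two fragments, and H6 leaves with the carbonyl fragment.

What would you expect from the structures alone? A forecaster who saw only the drawings expected the hydrogen transfer to pass through a cramped cyclic arrangement of H6, O6, O7, C4 and C5. The forecaster reasoned that the carbonyl oxide product is a high-energy species, and it reasoned that the barrier would be raised on both counts. The forecaster argued that C5 could take up H6 only once the carbon-carbon bond had weakened, so C4-C5 should change before C5-H6. The forecaster thought that a step so costly in energy should have a late transition state. The forecaster pictured bond breaking followed by hydrogen transfer, so the path should run in two stages.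

Now walk along the computed path with me. Two conventions come at the start. On energies, what follows is electronic energy at B3LYP-D3(BJ)/def2-SVP in the gas phase wherever nothing else is named, with each barrier counted from the minimum at the reactant end of the path. On the bonds, by bond order is meant the Wiberg bond order in the IAO basis, by charge the IAO charge.

Where do the three bonds stand on the way up? Keep your eye on the distance from H6 to C5 and on the carbon-carbon bond: 24% into the stretch of the path in which the bonds change, the electronic energy at B3LYP-D3(BJ)/def2-SVP in the gas phase stands at 40.1 kcal/mol above the minimum at the reactant end of the path; C5-H6 is 1.85 Å long (bond order 0.07), O6-H6 is 0.99 Å long (0.80), C4-C5 is 2.07 Å long (0.64).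

How high is the top? The climb ends in a 62.8 kcal/mol barrier in electronic energy above the minimum at the reactant end of the path at B3LYP-D3(BJ)/def2-SVP in the gas phase. On the same geometries, the second method yields a 70.0 kcal/mol barrier in electronic energy above the minimum at the reactant end of the path at ωB97M-V/def2-TZVP//B3LYP-D3(BJ)/def2-SVP in the gas phase. As for the height, the blind forecast of 45.0 kcal/mol for the barrier in electronic energy above the minimum at the reactant end of the path at B3LYP-D3(BJ)/def2-SVP in the gas phase was 17.8 kcal/mol too low.

Where on the path does that top lie? In the calculation, the transition state comes at 56% of the stretch of the path in which the bonds change. The blind forecast that the transition state would be late holds: judged by how far the bond changes have come, the transition state is late.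

Do the bonds change one after the other? Look at each bond in turn: C4-C5 is half changed at 46% of the stretch of the path in which the bonds change, C5-H6 is half changed at 54% of that stretch, and O6-H6 is half changed at 55% of that stretch. For the two bonds to hydrogen, C5-H6 and O6-H6 are about equally far along at the transition state. Concerning the sequence, the blind forecast that C4-C5 would change before C5-H6 along the path has the numbers leaning in its favour: they put C4-C5 ahead, though not by enough on every measure for a firm call. Regarding the shape of the path, the forecast that the path would run in two stages does not hold: the path has a single stage.

What is left to see beyond the top? Turn to the product end and check whether the former H6 sits on C5 and how far apart C4 and C5 are there: 99% into the stretch of the path in which the bonds change, the electronic energy at B3LYP-D3(BJ)/def2-SVP in the gas phase stands at 49.2 kcal/mol above the minimum at the reactant end of the path; C5-H6 is 1.12 Å long (bond order 0.84), O6-H6 is 1.81 Å long (0.07), C4-C5 is 2.67 Å long (0.04).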